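Two bonds have to be made and broken in `C/[N:4]=[C:9](\c1ccco1)[O:5][C:3](C)=O>>C[N:4]([C:9](c1ccco1)=[O:5])[C:3](C)=O`: N4-C3 forms and O5-C3 breaks. Read the left side atom by atom. N4 carries a methyl group and is doubly bonded to C9. C9 carries the five-membered furan ring and is singly bonded to O5. O5 is singly bonded on its other side to C3, the carbonyl carbon of an acetyl group. The chain from C3 to N4 therefore runs through O5 and C9, and the two atoms that are to be joined already belong to one molecule. The reaction has one species on each side, so the acetyl group travels within that molecule and no second partner takes part.

Now the right side. N4 carries three carbon substituents, namely the methyl group, C3 and C9, and it has no double bond left. O5 is bonded to C9 alone. C9 has become a carbonyl carbon and still bears the furan ring. C3 keeps its methyl group and its own carbonyl oxygen, and its single bond to oxygen has been exchanged for a single bond to nitrogen.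

The two bonds at C3 do not complete the account, since C9 changes as well. C9-O5 rises to a double bond, and C9-N4 drops to a single bond. The furan ring and the two methyl groups appear unchanged on both sides, and no bond of theirs is among those that change. Neither structure bears a formal charge. The product has two carbonyl groups, both attached to N4. How high is the saddle point on the way from the left structure to the right one?

No structure was relaxed in a solvent: each number there rests on single points at the gas-phase geometries and is set against the gas phase; energies are electronic, at B3LYP-D3(BJ)/def2-SVP, the barrier counted from the minimum at the reactant end of the path; 0.5 kcal/mol or less counts as about the same. For the passage of the acetyl group from O5 to N4, the calculation gives a barrier of 16.8 kcal/mol in the gas phase. In the conductor-like model acetonitrile lowers the barrier by 0.7 kcal/mol and toluene lowers it by 0.4 kcal/mol: the second counts as about the same as in the gas phase. In SMD acetonitrile lowers the barrier by 1.1 kcal/mol and toluene lowers it by 1.2 kcal/mol. Between the conductor-like model and SMD the barrier differs most for toluene: by 0.8 kcal/mol, SMD's being the lower. The charges are IAO charges. The labelled atoms are the nitrogen N4 with its methyl group, the acetyl carbon C3, the oxygen O5 that links C3 to C9, and C9 with the furan ring; at them N4-C3 forms, O5-C3 breaks, C9-O5 rises to a double bond and C9-N4 drops to a single bond. The labelled atoms bear 0.11 e more charge, whatever its sign, at the transition state than at the reactant end of the path. Of every 100 steps computed alike whose labelled atoms bear over 0.10 e more charge, signs aside, at the transition state, acetonitrile in the conductor-like model lowers the barrier in 71, leaves it about the same in 20 and raises it in 9: this step is one of the 71 with the lower barrier; in SMD acetonitrile lowers this step's barrier.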